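A: What sits next to the metal here?

B: Here is the step: `[Rh+2:6]<-1<-2<-3<-4(<-[c]5(C)[c]1(C)[c-]2(C)[c]4([c]53C)C)(<-[n:3]1c(-c2[cH:1]n(-c3ccc(F)cc3)nn2)c(cc2ccccc21)CC)[O:5]C(C)=[O:2]>>[Rh+2:6]<-1<-2<-3<-4<-5(<-[O:5]=C(C)[OH:2])(<-[c]6(C)[c-]1(C)[c]4([c]2(C)[c]63C)C)[c:1]1n(nnc1-c1c(CC)cc2ccccc2[n:3]51)-c1ccc(F)cc1` The ligands of Rh6 at the start include pentamethylcyclopentadienyl and acetate. Besides those, N3 of a quinoline ring holds Rh6, and that ring carries an ethyl group and, on the carbon beside N3, a triazole ring with H1 on C1. A fluorophenyl group sits on the triazole nitrogen beside C1.

A: How does the acetate stand at the start?

B: The start is the form with one arm of the carboxylate free, and the cost of getting there from the chelate is not counted. O5 sits on Rh6, and O2 is the free oxygen.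

A: Which bonds take part?

B: By the drawing, Rh6-C1 and H1-O2 form, and C1-H1 breaks.

A: What happens here is a metalation of an aromatic carbon by rhodium, with the proton passed to a bound carboxylate.

B: The complex holds a single positive charge overall, and no counterion was included.

A: The origin of both energies and geometries is a neural network potential, OrbMol v2. The forecast came first, blind: it had the drawing, the type of step and a note on the start, and no number.

B: The forecaster took the metal for a cationic, electron-poor centre and placed the free carbonyl oxygen O2 well to pull H1 off in a ring-like arrangement while Rh6 took up C1. It reasoned that O5 never left the metal, leaving a neutral acetic acid held through its carbonyl oxygen. It judged the triazole C1-H1 bond fairly acidic beside the ring nitrogens and the new metal-carbon bond strong, and it read both as lowering the barrier and favouring a fairly concerted, slightly early transfer. Against this it set the ethyl group, which resisted the near-planar geometry the metallacycle needed, and the fluorophenyl group, which crowded the pentamethyl ring. It also allowed that a chelating contact of acetate or a close approach of H1 to O2 might stabilise the start, a cost the barrier had to pay, and it settled on a moderate climb. For the overall energy it thought the strong metal-triazolyl bond and the new oxygen-hydrogen bond were offset by the lost hold of anionic acetate and by metallacycle strain, leaving the step near thermoneutral to mildly uphill. At the transition state it pictured the bond from Rh6 to C1 nearly formed and C1-H1 well stretched.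

A: How were the energies obtained?

B: OrbMol v2 approximates ωB97M-V/def2-TZVPD, and a small network taught at this level on similar steps corrected its electronic energies. The account of the energies begins here. The measure is gas-phase electronic energy, from the first minimum. The path takes a climb of 9.6 kcal/mol to the saddle point. The path was traced from a single starting conformer. On the barrier the forecaster said 16.0 kcal/mol, which is 6.4 kcal/mol too high.

A: Where does the path end?

B: Counted from the start, the final form is 4.7 kcal/mol lower, leaving 14.3 kcal/mol for the reverse step. For end minus start the guess came to 3.0 kcal/mol, 7.7 kcal/mol too high. Zero-point energy is missing from the electronic energies, and a hydrogen moves in this step.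

A: How do the bonds in play stand at the top?

B: At the transition state Rh6-C1 stands at 2.26 Å; it is 2.86 Å in the reactant form and 2.03 Å in the product form. On Rh6-C1 in the transition structure the forecaster offered 2.22 Å, which is 0.04 Å too short. C1-H1 runs from 1.08 Å in the reactant form to 1.35 Å in the transition structure. The guess for C1-H1 at the transition state, 1.33 Å, ended up 0.02 Å too short. H1-O2 is 1.26 Å in the transition structure and 0.98 Å in the product form. At the transition state the angle C1-H1-O2 comes to 174°.

A: What of the atoms that stay on the metal?

B: In the end a new ring closes through N3 and C1 on Rh6, and O5 stays on the metal with the former H1 now on O2. Rh6-N3 goes from 2.12 Å through 2.14 Å at the saddle to 2.15 Å. In the reactant form Rh6-O5 is 2.06 Å, at the saddle point 2.11 Å, in the product form 2.18 Å. The angle N3-Rh6-C1 is 76° in the transition structure and 77° in the product form. The angle O5-Rh6-C1 is 95° at the saddle.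

A: Just this one step of the cycle was calculated.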